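Look at `C/[N:6]=[N+:8](\C)[N-:5]C.C1[CH:4]=[CH:1]1>>C[N:6]1[N:8](C)[N:5](C)[C@H:1]2C[C@@H:4]12`: a methyl group sits on each of the three nitrogens, and a methylene group sits next to both alkene carbons. As drawn, from left to right, this step is a 1,3-dipolar cycloaddition of an azimine to an alkene. What else can you read off the azimine `C/[N:6]=[N+:8](\C)[N-:5]C`? N8, the middle atom, bears the formal plus charge, N5 bears the formal minus charge, and N6 is double-bonded to N8. And the alkene `[CH:1]1=[CH:4]C1`? C1 and C4 each carry one hydrogen, and the methylene group closes a three-membered ring with them. Which bonds change? N6-C4 forms and N5-C1 forms, while N6-N8 drops to a single bond and C4-C1 drops to a single bond. What is new in `C[N:6]1[C@@H:4]2C[C@@H:1]2[N:5](C)[N:8]1C`? A five-membered ring of N6, N8, N5, C1 and C4 shares C1-C4 with the three-membered ring, and all three nitrogens are neutral. Both barriers count from the separated molecules, at B3LYP-D3(BJ)/def2-SVP in the gas phase, with geometries and harmonic frequencies of that level; in this class two molecules meet at the saddle point. The energy that vibrations keep at absolute zero, the zero-point energy, differs between starting point and saddle point: that difference is added to the electronic barrier. With zero-point energy the barrier of this step reads 9.6 kcal/mol, in electronic energy 8.3 kcal/mol: they differ by the correction, +1.3 kcal/mol. 198 steps counted for the class: a median correction of +1.6 kcal/mol, four in five between +1.2 kcal/mol and +2.0 kcal/mol; this step's correction lies inside that range. With only the electronic barrier of a further step in hand: add 1.6 kcal/mol, keep 0.4 kcal/mol as margin; at least four of five counted steps lay inside. Checked on this step itself: 9.9 kcal/mol from the rule, 9.6 kcal/mol from the calculation, a distance of 0.3 kcal/mol, inside the margin.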